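`C[N:2]=[N+:5]=[N-:8].COC(=O)[C:9](CO)=[CH2:3]`

I start with the ring. Five atoms take part: N2, N5 and N8 from one molecule, C3 and C9 from the other. I trace it round as N2, C3, C9, N8, N5 and back to N2.

Now the two molecules. The three-nitrogen partner is `C[N:2]=[N+:5]=[N-:8]`. N2 carries a methyl group. N5 sits in the middle with a formal positive charge. N8 is the terminal atom with a formal negative charge. The alkene partner is `COC(=O)[C:9](CO)=[CH2:3]`. C3 is the methylene end. C9 carries the ester group and the hydroxymethyl group.

The product is `COC(=O)[C@:9]1(CO)[N:8]=[N:5][N:2](C)[CH2:3]1`. I read off what has to happen. N2-C3 forms. N8-C9 forms. These two new bonds close the ring. C3-C9 drops to a single bond. N2-N5 drops to a single bond as well. C9 ends with four different neighbours, so it becomes a stereocentre. The methyl group stays on N2, next to the methylene carbon.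

My questions. Where on the path does the transition state lie? How long are the two new bonds there? How high is the barrier? Where do the atoms stand at the product end? Does the path have one stage or several?

I need conventions before any number. On bonding, by bond order is meant the Wiberg bond order in the IAO basis. On energy, energies are given in electronic energy at B3LYP-D3(BJ)/def2-SVP in the gas phase, unless something else is named, and a barrier is counted from the complex of the two partners.

I take the number of stages as my opening question: the path has a single stage. I note it and move on.

Next, the position of the top. In the calculation the transition state lies at 44% of the stretch of the path in which the bonds change. As for its character, judged by how far the bond changes have come, the transition state is early.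

I look at the molecule right at the top, at the two gaps between nitrogen and carbon. There, at 44% of the stretch of the path in which the bonds change the electronic energy at B3LYP-D3(BJ)/def2-SVP in the gas phase is 17.8 kcal/mol above the complex of the two partners, with N2-C3 at 2.00 Å (bond order 0.42), N8-C9 at 2.31 Å (0.27).

How high is that as a barrier? The path itself has a barrier in electronic energy above the complex of the two partners at B3LYP-D3(BJ)/def2-SVP in the gas phase that comes to 17.8 kcal/mol. A second treatment on the same geometry yields a barrier in electronic energy above the complex of the two partners at ωB97M-V/def2-TZVP//B3LYP-D3(BJ)/def2-SVP in the gas phase that comes to 21.3 kcal/mol.

I step just past the top. What do the two contacts look like now? I watch the distance from N2 to the methylene carbon, then the distance from N8 to the substituted carbon. Computed, at 49% of the stretch of the path in which the bonds change the electronic energy at B3LYP-D3(BJ)/def2-SVP in the gas phase is 17.3 kcal/mol above the complex of the two partners, with N2-C3 at 1.93 Å (bond order 0.50), N8-C9 at 2.26 Å (0.34).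

How far along is each new bond when measured on its own scale? For the one at the methylene end, N2-C3 is half changed at 48% of the stretch of the path in which the bonds change. For the one at the substituted carbon, N8-C9 is half changed at 61% of that stretch.

Now the product end. The ring is closed as drawn. I want the two lengths there, their bond orders, and the energy against my starting complex. The optimised path shows that at 100% of the stretch of the path in which the bonds change the electronic energy at B3LYP-D3(BJ)/def2-SVP in the gas phase is 12.7 kcal/mol below the complex of the two partners, with N2-C3 at 1.49 Å (bond order 0.95), N8-C9 at 1.62 Å (0.87).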